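`C/[N+:7]([O-:2])=[CH:1]/C1CC1.O=C1OC[CH:5]=[CH:6]1>>C[N:7]1[O:2][C@@H:5]2COC(=O)[C@@H:6]2[C@H:1]1C1CC1`

`C/[CH:1]=[N+:7](/C)[O-:2].O=C1OC[CH:5]=[CH:6]1>>C[C@H:1]1[N:7](C)[O:2][C@@H:5]2COC(=O)[C@H:6]12`

The pair shown is made of two reactions of a single class: each time, from left to right as drawn, a 1,3-dipolar cycloaddition of a nitrone to an alkene.

One change separates the two: the group on C1 is a cyclopropyl ring in the cyclopropyl member and a methyl group in the methyl member. Left-hand side, both members: a nitrone and an unsaturated lactone, as two separate molecules. In the nitrone, C1 is double-bonded to N7, with the formal positive charge on N7 and the formal negative charge on O2. The lactone is a five-membered ring holding the C6-C5 double bond; C6 is bonded to the carbonyl carbon and C5 to the ring methylene. Right-hand side, both members: one molecule with two five-membered rings that share the C6-C5 bond, the lactone and a new ring of C1, N7, O2, C5 and C6. Two new bonds appear: C1-C6 forms and O2-C5 forms. C1-N7 drops to a single bond, and so does C6-C5. The formal charges on N7 and O2 are gone. On each side the changed group sits directly on an atom whose bonds change: on the left on C1, at one end of the double bond to N7; on the right on C1, now a ring carbon singly bonded to N7 and C6.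

The four reaction energies are electronic energies, computed for the gas phase; reaction energies are ranked with their signs, the more negative being the lower, and not ranked at 1.0 kcal/mol or less apart; reactants and products keep the structures optimised at B3LYP-D3(BJ)/def2-SVP, at whichever level their energy is computed; right-hand side less left-hand side, taken between the separate, relaxed molecules of the two sides: that is either member's reaction energy.

For the reaction energy at B3LYP/def2-SVP the calculation returns -19.6 kcal/mol for the cyclopropyl member and -21.4 kcal/mol for the methyl member; the difference comes to 1.8 kcal/mol, and the lower value belongs to the methyl member.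

At B3LYP-D3(BJ)/def2-SVP the cyclopropyl member shows a reaction energy of -29.2 kcal/mol, the methyl member one of -28.2 kcal/mol: too close to call, the difference being 1.0 kcal/mol.

The difference, the methyl member's reaction energy less the cyclopropyl member's, is what a formal exchange would cost or give: the methyl member's reaction forwards together with the cyclopropyl member's backwards.

The shifts from B3LYP/def2-SVP to B3LYP-D3(BJ)/def2-SVP are -9.6 kcal/mol (the cyclopropyl member) and -6.8 kcal/mol (the methyl member): the difference goes from -1.8 kcal/mol to +1.0 kcal/mol, a change of 2.8 kcal/mol.

The count for this class covers 542 pairs built from 654 reactions: 0.6 kcal/mol is the median size of a difference's change, 7.2 kcal/mol that of a reaction energy's shift; in eight pairs out of ten the change is 1.2 kcal/mol or less; for the 382 pairs that can be ranked at B3LYP/def2-SVP, the ranking at B3LYP-D3(BJ)/def2-SVP is the same in 344, reversed in 2 and too close to call in 36; the pairs counted for the class include this pair.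

For one more pair from the class, the difference at B3LYP/def2-SVP serves as the estimate at B3LYP-D3(BJ)/def2-SVP, to within 1.2 kcal/mol eight times out of ten; of the 382 ranked pairs the ranking survives in 344; single reaction energies are shifted at least twice as much, 7.2 kcal/mol against 0.6 kcal/mol in the median; what is measured is the change of level, not the error of either level.

Held against that rule, this pair's difference changes by 2.8 kcal/mol, outside the rule's 1.2 kcal/mol; the ranking that can be given at B3LYP/def2-SVP, with the methyl member lower, is too close to call at B3LYP-D3(BJ)/def2-SVP.

How often such an estimate holds was counted on some computed cases of the class; for further cases it may hold less often.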